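`C[S@H+:6][Si-:8](C1CCC1)C1CCC1`

How does the hydrogen on sulfur get over to silicon in this adduct, and what does the move cost?

Start with the drawing. S6 carries a methyl group, the hydrogen H6 and a formal positive charge. Si8 is bonded to S6 and carries two cyclobutyl rings and a formal negative charge. Each of those rings has four carbon atoms, and none of their bonds changes in the drawing. The reaction as drawn is `C[S@H+:6][Si-:8](C1CCC1)C1CCC1>>C[S:6][SiH:8](C1CCC1)C1CCC1`. As drawn, from left to right, this step is a shift of a hydrogen from sulfur to silicon in the Lewis adduct of a silylene with a single thiol molecule, the second half of the insertion into the S-H bond, computed in the gas phase.

Now compare the two sides. The bond Si8-H6 forms and the bond S6-H6 breaks, while S6 keeps its methyl group and Si8 keeps both rings. On the right, neither S6 nor Si8 bears a formal charge any more. That leaves several open questions. Does H6 leave S6 before it reaches Si8, or do the two bonds change in the same stretch of the path? Where between the two ends does the transition state lie? Where does charge move? How high is the climb, and where does the step end?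

Take the saddle point, which has lengths of 1.71 Å for Si8-H6 and 1.59 Å for S6-H6 at the transition state. For comparison, the path runs from an S6-H6 distance of 1.35 Å at the reactant end of the path to an Si8-H6 distance of 1.50 Å at the product end of the path.

Lengths alone leave the progress of each bond open, so we turn to bond orders and charges. Here, by bond order is meant the Wiberg bond order in the IAO basis, by charge the IAO charge, at B3LYP-D3(BJ)/def2-SVP. The saddle point has an Si8-H6 bond order of 0.48 at the transition state and an S6-H6 bond order of 0.48. Si8-H6 has covered 54% of the way to its product bond order, and S6-H6 has covered 53% of the way to its product bond order. Si8-H6 and S6-H6 are about equally far along at the transition state, and the transition state is central. The path has a single stage.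

Next, the charge. S6 goes from 0.18 e on S6 at the reactant end of the path to -0.05 e on S6 at the transition state. Si8 goes from 0.25 e on Si8 at the reactant end of the path to 0.46 e on Si8 at the transition state.

That leaves the energy, the part of your question still open. Unless something else is named, an energy here is an electronic energy with zero-point energy at ωB97M-V/def2-TZVP on geometries from B3LYP-D3(BJ)/def2-SVP in the gas phase and a barrier is counted from the reactant at its lowest located minimum. For this shift the calculation gives a barrier that comes to 11.7 kcal/mol in electronic energy with zero-point energy above the reactant at its lowest located minimum at ωB97M-V/def2-TZVP//B3LYP-D3(BJ)/def2-SVP in the gas phase. The step closes with a -52.8 kcal/mol reaction energy in electronic energy with zero-point energy between the reactant and the product, each at its lowest located minimum at ωB97M-V/def2-TZVP//B3LYP-D3(BJ)/def2-SVP in the gas phase.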